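The bonds at stake in `O=[C:4]=[CH:3]F.O=[C:5]=[CH:8]F>>O=[C:4]1[C@@H:3](F)[C:5](=O)[C@@H:8]1F` are C3-C5 and C4-C8, which have to be made, and C3-C4 and C8-C5, which have to go from double to single. The step drawn here, read from left to right, is a [2+2] cycloaddition of two ketenes to a cyclobutane-1,3-dione.

Left side, for my own reference: the same molecule twice, a two-carbon chain capped by oxygen, labelled differently. In the partner with C4 and C3, C4 is the central carbon of the cumulated unit: a double bond to its oxygen, a double bond to C3, and nothing else. C3 is the terminal carbon and carries one hydrogen and one fluorine. The partner with C5 and C8 is built identically: C5 has its oxygen and its double bond to C8, and C8 has one hydrogen and one fluorine.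

The pairing is head to tail. C3-C5 forms between the fluorine-bearing carbon of one molecule and the carbonyl carbon of the other, and C4-C8 forms the other way round. Watch the labels here: C3 never bonds to C8, and C4 never bonds to C5. C3-C4 drops to a single bond, and C8-C5 drops to a single bond. Both carbon-oxygen double bonds stay as drawn, neither carbon-fluorine bond is touched, and every hydrogen stays on its carbon.

New in the product is a ring of four carbons, running C4, C3, C5, C8 and back to C4. C4 and C5 sit opposite each other, each a ring ketone carbon with its oxygen, and C3 and C8 each bear hydrogen and fluorine and are drawn as stereocentres.

Geometries from B3LYP-D3(BJ)/def2-SVP; on them electronic energies in the gas phase, barriers from the separated molecules. This step's barrier is 4.7 kcal/mol at B3LYP-D3(BJ)/def2-SVP and 8.7 kcal/mol at ωB97M-V/def2-TZVP: it moves by +4.0 kcal/mol. For that change the class's median is +4.6 kcal/mol over 99 steps computed alike; eight of ten lie between +3.6 kcal/mol and +5.9 kcal/mol; this step lies inside that span. In eight of ten or more of these steps the class's median, added to the barrier at B3LYP-D3(BJ)/def2-SVP, gave the barrier at ωB97M-V/def2-TZVP to within 1.3 kcal/mol: on a next step of the class computed alike allow for that much. This step's own sum, 9.3 kcal/mol, misses its barrier at ωB97M-V/def2-TZVP by 0.6 kcal/mol: within the allowance; without the median added the miss is 4.0 kcal/mol; this step is itself among the 99 steps counted.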